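Here is the question for today: when this molecule reorganises, does the old carbon-oxygen bond let go ahead of the new carbon-sulfur bond taking hold, or the other way round? Start with the drawing: `COc1ccc(/[CH:3]=[CH:5]/[CH2:2][O:7][C:4](SC)=[S:9])cc1>>COc1ccc([C@@H:3]([CH:5]=[CH2:2])[S:9][C:4](SC)=[O:7])cc1`. The step drawn here, read from left to right, is a [3,3] rearrangement of an O-allylic thiono compound to the S-allylic thiolo compound, drawn as one step.

Now read the atoms off for yourself. In the reactant, C2 is a methylene carbon carrying O7, O7 is joined to C4, and C4 carries a methylthio group and is double-bonded to S9. On the other side, C2 is joined to C5, and C5 is double-bonded to C3, which bears the aromatic ring with its methoxy group para to the chain. What has to happen? S9-C3 forms and O7-C2 breaks. Around them, C4-O7 rises to a double bond, S9-C4 drops to a single bond, C2-C5 rises to a double bond and C5-C3 drops to a single bond. The chain now hangs from sulfur at C3, the carbon with the ring, and C2 ends as the terminal methylene of a vinyl group.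

Three things stay open. How long are the two bonds at the saddle point? Which of them has moved further? And does charge gather on any of the reacting atoms?

Take the yardsticks at the two ends: the calculation has O7-C2 at 1.45 Å at the reactant end of the path and S9-C3 at 1.88 Å at the product end of the path. At the saddle point the reacting atoms form a ring of six atoms, a boat, and the optimised structure shows S9-C3 at 2.80 Å and O7-C2 at 2.08 Å at the transition state.

Now you need a convention: the bond orders are of Wiberg's kind, in the IAO basis and the charges are IAO charges, at B3LYP-D3(BJ)/def2-SVP. How far has each bond come, then? O7-C2 has covered 68% of the way to its product bond order at the transition state, while S9-C3 has covered 22% of the way to its product bond order. Read the bond orders directly and you meet an O7-C2 bond order of 0.28 beside an S9-C3 bond order of 0.20. Back to the opening question: along the path O7-C2 changes before S9-C3. Along the path the bonds change in one stage.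

What does the motion across the saddle point look like? The structure has a single imaginary frequency of 238i cm-1, and of the stretching of the two forming and breaking bonds in the imaginary mode, O7-C2 makes up 85%. And where between reactant and product does this point lie? The transition state is central, and on average the two forming and breaking bonds stand at 45% of their change in bond order at the transition state.

Does charge gather on the oxygen? O7 carries a charge of -0.30 e on O7 at the reactant end of the path and a charge of -0.41 e on O7 at the transition state. On the carbon that receives sulfur, the calculation has a charge of -0.11 e on C3 at the reactant end of the path and a charge of -0.03 e on C3 at the transition state.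

Only now the energy. What follows is electronic energy with zero-point energy at M06-2X/def2-TZVP on geometries from B3LYP-D3(BJ)/def2-SVP in the gas phase, with each barrier counted from the reactant at its lowest located minimum, wherever nothing else is named. How high is the pass? The climb comes out as a 28.6 kcal/mol barrier at M06-2X/def2-TZVP//B3LYP-D3(BJ)/def2-SVP in the gas phase, in electronic energy with zero-point energy, above the reactant at its lowest located minimum. And where does the step end? It closes with a reaction energy of -8.3 kcal/mol at M06-2X/def2-TZVP//B3LYP-D3(BJ)/def2-SVP in the gas phase, in electronic energy with zero-point energy, between the reactant and the product, each at its lowest located minimum.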